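Let us start where the forecaster started, with nothing but the two drawings on the board. The forecaster thought at once of a cycloaddition between a three-atom unit and an alkene. To put names on the players: partner A is `[O-:3][N+:1]#[C:4]Br`, which bears N1, O3 and C4, and partner B is `C[C:8](C)=[CH:2]Cl`, which bears C2 and C8. Reading the drawings, C4 carries the bromine, C2 carries the chlorine and a hydrogen, and C8 carries two methyl groups. The product `C[C:8]1(C)[O:3][N:1]=[C:4](Br)[C@H:2]1Cl` is a five-membered ring. Two new bonds are needed for it: C4-C2 forms and O3-C8 forms. At the saddle point the reacting atoms form a ring of five atoms.

Now the forecaster's argument, kept short. The forecaster reasoned that both bonds would be made in a single event but unevenly. It reasoned that the carbon end of the three-atom unit would offer the stronger orbital interaction, so that the carbon-carbon contact should be the tighter one at the saddle point. The oxygen would have to reach a carbon flanked by two methyl groups, and the forecaster expected that contact to stay long. The chlorine on the other alkene carbon was expected to polarise it in a way that would help the carbon-carbon contact along.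

On the height of the climb, the forecaster argued from two sides. It thought that the bromine would make the three-atom unit reactive and that the two methyl groups would enrich the alkene, which should help. It also thought that three substituents on the alkene would cost something. The forecaster concluded that the barrier should lie in the usual range for cycloadditions of this kind. With both new contacts expected to be long, the forecaster pictured a saddle point close to the starting materials.

We turn to the calculation, geometry first. The optimised saddle point has C4-C2 measuring 2.25 Å at the transition state. For that carbon-carbon distance, the forecast of 2.15 Å for C4-C2 came out 0.10 Å too short, which counts as a hit. On the oxygen side we find O3-C8 measuring 2.42 Å. The forecast of 2.55 Å for O3-C8 came out 0.13 Å too long, which counts as a hit. For scale, the finished ring shows C4-C2 measuring 1.50 Å at the product end of the path and O3-C8 measuring 1.47 Å.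

Before we ask for an energy we fix the convention: energies are given in electronic energy at ωB97M-V/def2-TZVP//B3LYP-D3(BJ)/def2-SVP in the gas phase, unless something else is named, and a barrier is counted from the separated molecules. The climb comes out as a barrier of 12.0 kcal/mol in electronic energy above the separated molecules at ωB97M-V/def2-TZVP//B3LYP-D3(BJ)/def2-SVP in the gas phase. Set against this number, the blind forecast of 12.5 kcal/mol for the barrier in electronic energy above the separated molecules at ωB97M-V/def2-TZVP//B3LYP-D3(BJ)/def2-SVP in the gas phase came out 0.5 kcal/mol too high, which counts as a hit. The other side of the hill gives a reaction energy in electronic energy between the separate, relaxed molecules of the two sides at ωB97M-V/def2-TZVP//B3LYP-D3(BJ)/def2-SVP in the gas phase that comes to -57.6 kcal/mol.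

What remains is where along the way the saddle point sits, and for that we need bond orders. A word on definitions: charges are IAO charges and bond orders are Wiberg bond orders in the IAO basis, at B3LYP-D3(BJ)/def2-SVP. Bond by bond, C4-C2 stands at 26% of its change in bond order at the transition state, and O3-C8 stands at 20% of its change in bond order. Pooling the two, on average the two forming bonds stand at 23% of their change in bond order. As to the position of the saddle point, the blind forecast that the transition state would be early holds: the transition state is early.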